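The forecaster thought of the sulfur in the ring before anything else. I write the step down to keep it in front of me: `CO[C:3]1=[C:4](Cl)[CH2:5][S:7](=O)(=O)[CH2:2]1>>CO[C:3]([C:4](Cl)=[CH2:5])=[CH2:2].O=[S:7]=O`. The step drawn here, read from left to right, is a cheletropic loss of sulfur dioxide from a 3-sulfolene to a diene.

I read the left side. The ring has five atoms. Four are carbons and one is sulfur. S7 carries two oxygens and sits between C2 and C5, both methylene carbons. C3 bears the methoxy group. C4 bears the chlorine. C3 and C4 share the double bond of the ring. Now I read the right side. There are two molecules, a diene and sulfur dioxide. The methoxy group stays on C3 and the chlorine stays on C4.

I count the changes. Two bonds break: C5-S7 and C2-S7. C5-C4 rises to a double bond. C3-C2 rises to a double bond. C4-C3 drops to a single bond. That is the whole list.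

I follow the forecaster now, with the structures alone in view. The forecaster reasoned that the carbon-sulfur bonds were fairly strong. It reasoned that the step would be about thermoneutral or mildly endothermic on the electronic surface. It judged that the bond breaking would dominate the barrier. The forecaster concluded with a single figure for that barrier.

I go on to the two breaking bonds. The forecaster argued that the methoxy group on C3 would stabilise any electron deficiency developing along C3-C2 as C2-S7 loosened, but this is probably mistaken, since C3 would be the middle carbon of the resulting allyl unit, where a donor gives little help. On the forecaster's premise, the chlorine on C4 should have a smaller influence on C5-S7. The forecaster concluded that C2-S7 would be longer than C5-S7 at the transition state. It thought S7 would have to move far enough for the pi system of the diene to begin forming. It guessed a length for each bond.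

One question remains, the look of the transition state. The forecaster pictured the breaking bonds as partly gone and the new pi bonds as only partly formed. It concluded that the transition state would be central.

Now I turn to the calculation, and to energy. Unless something else is named, an energy here is an electronic energy at ωB97M-V/def2-TZVP on geometries from B3LYP-D3(BJ)/def2-SVP in the gas phase, and a barrier is counted from the reactant at its lowest located minimum. The calculation assigns the step a 12.2 kcal/mol reaction energy in electronic energy between the separate, relaxed molecules of the two sides at ωB97M-V/def2-TZVP//B3LYP-D3(BJ)/def2-SVP in the gas phase. Next comes the height of the climb. Keeping the structures of the saddle point and of the minima on both sides as B3LYP-D3(BJ)/def2-SVP gave them, the barrier in electronic energy above the reactant at its lowest located minimum in the gas phase is 19.2 kcal/mol at B3LYP-D3(BJ)/def2-SVP, 21.0 kcal/mol at B3LYP-D3(BJ)/6-31G(d), 26.6 kcal/mol at M06-2X/6-311+G(d,p), 27.2 kcal/mol at ωB97X-D/def2-SVP and 32.1 kcal/mol at ωB97M-V/def2-TZVP. The blind forecast of 35.0 kcal/mol for the barrier in electronic energy above the reactant at its lowest located minimum at ωB97M-V/def2-TZVP//B3LYP-D3(BJ)/def2-SVP in the gas phase lies 2.9 kcal/mol over the calculated value.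

I look at the surrounding medium. Going from the gas phase to a conductor-like polarizable continuum model of toluene at B3LYP-D3(BJ)/def2-SVP, in electronic energy, moves the barrier, counted from the reactant at its lowest located minimum, by 0.6 kcal/mol, which counts as about the same. Going from the gas phase to a conductor-like polarizable continuum model of acetonitrile at B3LYP-D3(BJ)/def2-SVP, in electronic energy, lowers the barrier, counted from the reactant at its lowest located minimum, by 1.4 kcal/mol.

Now the structure at the top of the climb. The computed geometry has a single imaginary frequency of 301i cm-1. Along the path the bonds change in one stage. C5-S7 makes up 63% of the stretching of the two breaking bonds in the imaginary mode, and C2-S7 makes up 37% of the stretching of the two breaking bonds in the imaginary mode.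

I take the breaking bonds one at a time, with the bond to C5 up now. The optimised structures have C5-S7 at 1.84 Å at the reactant end of the path and C5-S7 at 2.39 Å at the transition state. The forecast of 2.32 Å for C5-S7 is 0.07 Å shorter than the calculated value and counts as a hit.

On the other flank of S7, I find C2-S7 at 1.84 Å at the reactant end of the path and C2-S7 at 2.10 Å at the transition state. The forecast of 2.42 Å for C2-S7 is 0.32 Å longer than the calculated value. The guess that C2-S7 would be longer than C5-S7 at the transition state does not hold.

I want a second measure of these bonds. The bond orders are of Wiberg's kind, in the IAO basis and the charges are IAO charges, at B3LYP-D3(BJ)/def2-SVP. For the pair that breaks, the bond order of C5-S7 at the transition state, 0.32, is smaller than that of C2-S7, 0.48. The three carbon-carbon bonds come next. I read a bond order of 1.39 for C5-C4 at the transition state, a bond order of 1.22 for C3-C2 and a bond order of 1.37 for C4-C3.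

Now the charges, atom by atom. Sulfur shows S7 with a charge of 1.93 e at the reactant end of the path and S7 with a charge of 1.55 e at the transition state. The carbon at one end shows C5 with a charge of -0.44 e at the reactant end of the path and C5 with a charge of -0.31 e at the transition state. The carbon at the other end shows C2 with a charge of -0.47 e at the reactant end of the path and C2 with a charge of -0.42 e at the transition state.

How far have the two breaking bonds come? C5-S7 has made 58% of its change in bond order, and C2-S7 has made 39% of its change in bond order. On average the two breaking bonds stand at 48% of their change in bond order. The blind forecast that the transition state would be central holds: the transition state is central.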